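`FC(F)[C:8]1=[CH:9][C:10](=[O:6])[C:3](=[O:5])[O:4]1>>FC(F)[C:8]([CH:9]=[C:10]=[O:6])=[O:4].[C-:3]#[O+:5]`

`Clc1ccccc1[C:8]1=[CH:9][C:10](=[O:6])[C:3](=[O:5])[O:4]1>>Clc1ccccc1[C:8]([CH:9]=[C:10]=[O:6])=[O:4].[C-:3]#[O+:5]`

The two reactions drawn here belong to one class: read from left to right, each is a loss of carbon monoxide from a furan-2,3-dione to an alpha-oxoketene.

Both the difluoromethyl member and the 2-chlorophenyl member share one reacting core, a five-membered ring of four carbons and one oxygen. Going round it, O4 is joined to C3, C3 to C10, C10 to C9, C9 to C8, and C8 back to O4. C3 carries the exocyclic oxygen O5, C10 carries the exocyclic oxygen O6, and C8 and C9 share the ring's carbon-carbon double bond. Two bonds break in the step: O4-C3 and C3-C10. No two atoms become newly bonded. In the remaining chain, O4-C8 rises to a double bond, C9-C8 drops to a single bond and C10-C9 rises to a double bond; in the departing fragment, C3-O5 rises to a triple bond. The one group that is changed sits on C8: a difluoromethyl group in the difluoromethyl member, and in the 2-chlorophenyl member a benzene ring attached through one ring carbon, with chlorine on the neighbouring ring carbon. C8 keeps all its bond partners, and it stands next to O4, which parts from C3. The products are carbon monoxide, made of C3 and O5, and an open-chain alpha-oxoketene that keeps the group on its ketone carbon C8.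

At 1.0 kcal/mol or less a gap counts as too close to call; the barriers are given at B3LYP-D3(BJ)/def2-SVP, in the gas phase, all of them; each structure is optimised at B3LYP-D3(BJ)/def2-SVP, and the harmonic frequencies are computed on it at the same level; a barrier means, for both members, the height above the reactant at its lowest located minimum; the zero-point-corrected energy is the electronic energy plus the zero-point energy of the harmonic vibrations.

In electronic energy the calculation gives 23.9 kcal/mol for the difluoromethyl member and 29.3 kcal/mol for the 2-chlorophenyl member; between the two lies a gap of 5.4 kcal/mol, the difluoromethyl member being the lower.

In the zero-point-corrected energy the barrier is 21.3 kcal/mol for the difluoromethyl member and 26.4 kcal/mol for the 2-chlorophenyl member; the difluoromethyl member's is the lower by 5.1 kcal/mol.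

The barriers move by -2.6 kcal/mol for the difluoromethyl member and by -2.9 kcal/mol for the 2-chlorophenyl member between electronic energy and the zero-point-corrected energy; taken as the 2-chlorophenyl member's barrier less the difluoromethyl member's, the gap is +5.4 kcal/mol in electronic energy and +5.1 kcal/mol in the zero-point-corrected energy, a move of 0.3 kcal/mol.

With 345 pairs of 238 reactions of this class counted, barriers move by 2.8 kcal/mol in the median, gaps by 0.1 kcal/mol, each taken without its sign; in eight of ten pairs the gap moves by 0.2 kcal/mol at most; the order that is called in electronic energy, in 196 pairs, stands in the zero-point-corrected energy in 191, is turned round in none and is too close to call in 5; this pair is among those counted.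

With a further pair of the class in view, the gap in the zero-point-corrected energy is estimated as the gap in electronic energy, plus or minus 0.2 kcal/mol in eight cases of ten; a single barrier is another matter: its median move, 2.8 kcal/mol, is at least twice the gap's, 0.1 kcal/mol; these numbers are on the change of the kind of energy alone, not on how true the harmonic treatment is.

For this pair the gap's move is 0.3 kcal/mol: beyond the 0.2 kcal/mol that covers eight cases of ten; and the order stands: the lower barrier is the difluoromethyl member's in electronic energy and in the zero-point-corrected energy.

How often such an estimate holds was counted on some computed cases of the class; for further cases it may hold less often.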